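What sits on the reacting atoms? In the reactant `C=[CH:6][O:5][C:8](O)(O)[O:4]O` the carbon C8 carries four oxygens: two hydroxyl groups, the ether oxygen O5 and the peroxide oxygen O4. O5 is bonded to the vinyl carbon C6, which is one end of a carbon-carbon double bond. O4 bears a further hydroxyl group.

Which bonds have to change? The products are `O[C:8](O)=[O:5]` and `C=[CH:6][O:4]O`. The vinyl group is found on O4 in the product, so C6-O4 forms and O5-C6 breaks. C8-O4 breaks as well, and C8-O5 rises to a double bond. The four atoms C6, O5, C8 and O4 make up a four-membered ring at the saddle point.

What would one expect from the structures alone? The forecaster reasoned that the two hydroxyl groups and O5 could support positive character on C8 once O4 departs. It reasoned that the breaking of C8-O4 should therefore be easy and should be further along than the new bond. The forecaster thought the outer hydroxyl group would make O4 a tolerable leaving oxygen. The forecaster judged the vinyl carbon a poor migrating centre, so the new C6-O4 bond was expected to be still long. The breaking bond was expected to be stretched beyond a normal single bond. For the barrier, the forecaster argued that the small ring and the poor migrating group should make it costly, while the oxygen support at C8 should compensate in part.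

How long are the three bonds in the ring? The calculation gives C6-O4 at 1.82 Å and O5-C6 at 1.75 Å and C8-O4 at 1.85 Å at the transition state. On the forming bond, the forecast of 1.95 Å for C6-O4 came out 0.13 Å too long, which counts as a hit. On the breaking bond at C8, the forecast of 2.10 Å for C8-O4 came out 0.25 Å too long.

How far has each bond come? A word on the quantities used: the charges are IAO charges and the bond orders are of Wiberg's kind, in the IAO basis, at B3LYP-D3(BJ)/def2-SVP on the data set's geometries. The calculation finds that C6-O4 stands at 45% of its change in bond order at the transition state, that O5-C6 stands at 49% of its change in bond order, and that C8-O4 stands at 58% of its change in bond order. The fourth bond of the ring appears as C8-O5 with a bond order of 1.23. The blind forecast that C8-O4 would be further along than C6-O4 at the transition state has the numbers leaning in its favour: they put C8-O4 ahead, though not by enough on every measure for a firm call.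

Which side does the saddle point look like? By the calculation, on average the three forming and breaking bonds stand at 50% of their change in bond order at the transition state, and the saddle point is central. The calculation also gives a synchronicity of 0.93 at the transition state.

Is there a build-up of charge on C8 and O4? The calculation puts a charge of 0.71 e on C8 at the transition state and a charge of -0.28 e on O4.

How high is the barrier? For what comes next, energies are given in electronic energy at B3LYP-D3/TZVP in the gas phase, unless something else is named, and a barrier is counted from the reactant as the data set optimised it on its own. The energies are the RGD1 data set's own, at B3LYP-D3/TZVP; the set assigned the saddle point to this reaction with a trained classifier and reports no path followed from it at a DFT level; bond orders and charges are ours, at B3LYP-D3(BJ)/def2-SVP on the data set's geometries. The calculation gives a barrier of 60.6 kcal/mol in electronic energy at B3LYP-D3/TZVP in the gas phase (above the reactant as the data set optimised it on its own). The blind forecast of 37.0 kcal/mol for the barrier in electronic energy at B3LYP-D3/TZVP in the gas phase (above the reactant as the data set optimised it on its own) came out 23.6 kcal/mol too low.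

How do the two sides compare? The calculation gives a reaction energy of 2.1 kcal/mol in electronic energy at B3LYP-D3/TZVP in the gas phase (between the molecules of the two sides, each as the data set optimised it on its own). For the way back it gives a reverse barrier of 58.5 kcal/mol in electronic energy at B3LYP-D3/TZVP in the gas phase (above the separate products, each as the data set optimised it on its own).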